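`O[C:2](C[N:4]=[CH2:3])=[O:5]`

Student: If I quote a barrier for this ring closure, how does the number differ from one level of theory to another?

Tutor: Start with the ring of atoms in which the bonds change: C2, N4, C3 and O5, a ring of four atoms at the saddle point. The reactant is `O[C:2](C[N:4]=[CH2:3])=[O:5]`. Here N4 carries a double bond to the methylene carbon C3, and C2 is the carboxyl carbon with its double bond to O5. One methylene group links N4 to C2. In the product `O[C:2]12C[N:4]1[CH2:3][O:5]2` two new bonds are drawn. C2-N4 forms, and C3-O5 forms. In the same step C2-O5 drops to a single bond, and C3-N4 drops to a single bond. The hydroxyl group stays on C2 throughout.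

Before any energy we need a convention: unless something else is named, an energy here is an electronic energy at B3LYP-D3(BJ)/def2-SVP in the gas phase, and a barrier is counted from the minimum at the reactant end of the path. The saddle point and the minima on both sides of it were optimised there, and every other level is a single point on those structures.

How high is the climb, and where does the product lie? The optimisation itself yields a 62.3 kcal/mol barrier in electronic energy above the minimum at the reactant end of the path at B3LYP-D3(BJ)/def2-SVP in the gas phase. Beside it stands a reaction energy of 50.6 kcal/mol in electronic energy between the minima at the two ends of the path at B3LYP-D3(BJ)/def2-SVP in the gas phase.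

What happens when the dispersion term is left out of the name? Then we have a 62.3 kcal/mol barrier in electronic energy above the minimum at the reactant end of the path at B3LYP/def2-SVP//B3LYP-D3(BJ)/def2-SVP in the gas phase. In detail, set against B3LYP-D3(BJ)/def2-SVP, B3LYP/def2-SVP//B3LYP-D3(BJ)/def2-SVP moves the barrier, counted from the minimum at the reactant end of the path, by 0.0 kcal/mol, which counts as about the same, both in electronic energy in the gas phase.

Now to the two levels with the triple-zeta basis set. One of them returns a 60.1 kcal/mol barrier in electronic energy above the minimum at the reactant end of the path at M06-2X/def2-TZVP//B3LYP-D3(BJ)/def2-SVP in the gas phase, along with a reaction energy of 43.2 kcal/mol in electronic energy between the minima at the two ends of the path at M06-2X/def2-TZVP//B3LYP-D3(BJ)/def2-SVP in the gas phase. As for the shift, set against B3LYP-D3(BJ)/def2-SVP, M06-2X/def2-TZVP//B3LYP-D3(BJ)/def2-SVP lowers the barrier, counted from the minimum at the reactant end of the path, by 2.1 kcal/mol, both in electronic energy in the gas phase.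

The remaining level has a 59.5 kcal/mol barrier in electronic energy above the minimum at the reactant end of the path at ωB97M-V/def2-TZVP//B3LYP-D3(BJ)/def2-SVP in the gas phase, and with it a reaction energy of 45.4 kcal/mol in electronic energy between the minima at the two ends of the path at ωB97M-V/def2-TZVP//B3LYP-D3(BJ)/def2-SVP in the gas phase. Set against B3LYP-D3(BJ)/def2-SVP, ωB97M-V/def2-TZVP//B3LYP-D3(BJ)/def2-SVP lowers the barrier, counted from the minimum at the reactant end of the path, by 2.8 kcal/mol, both in electronic energy in the gas phase.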